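Methyl member: `C/[CH:8]=[CH:6]/[CH:2]=[CH2:9].O=C1C=C(F)C(=O)[CH:5]=[CH:7]1>>C[C@H:8]1[CH:6]=[CH:2][CH2:9][C@@H:5]2C(=O)C(F)=CC(=O)[C@H:7]12`

Fluoro member: `F/[CH:8]=[CH:6]/[CH:2]=[CH2:9].O=C1C=C(F)C(=O)[CH:5]=[CH:7]1>>O=C1C=C(F)C(=O)[C@H:5]2[CH2:9][CH:2]=[CH:6][C@H:8](F)[C@@H:7]12`

As drawn, from left to right, either reaction is a Diels-Alder reaction.

Single change between the two: the group on C8, a methyl group in the methyl member and a fluorine atom in the fluoro member. Each diene is an open chain with double bonds C9-C2 and C6-C8, joined through C2-C6, and C8 is one of its two ends. The partner in both is the same benzoquinone: a six-membered ring with two ketone carbonyls and one ring fluorine. Its reacting double bond is C5-C7, the ring's unsubstituted one; the ring fluorine stands on the other ring double bond. Two bonds form in both reactions: C9-C5 and C8-C7. No bond breaks. C9-C2, C6-C8 and C5-C7 each drop to a single bond, and C2-C6 rises to a double bond. The changed group stands directly on a reacting atom: C8 gains a bond to C7 and keeps its group. The products are fused bicyclic diones. A new six-membered ring of C5, C9, C2, C6, C8 and C7 has its double bond at C2-C6 and shares C5-C7 with the old ring, which keeps its ketones, its fluorine and its other double bond.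

One set of geometries, from B3LYP-D3(BJ)/def2-SVP, serves both levels; all barriers here are electronic energies in the gas phase; gaps of 1.0 kcal/mol or less are left uncalled; for either member a barrier is the height above the separated molecules. Each member's transition state is the exo one; the endo paths are not compared here.

At M06-2X/def2-TZVP, the methyl member has a barrier of 13.5 kcal/mol and the fluoro member one of 15.9 kcal/mol: the two lie 2.4 kcal/mol apart, and the methyl member has the lower barrier.

The methyl member's barrier stands at 14.5 kcal/mol and the fluoro member's at 16.9 kcal/mol at ωB97M-V/def2-TZVP, a gap of 2.4 kcal/mol with the methyl member as the lower.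

With the change of level the methyl member's barrier moves by +1.0 kcal/mol and the fluoro member's by +1.0 kcal/mol: taken as the fluoro member's barrier less the methyl member's, the gap is +2.4 kcal/mol before the change and after, no move to the tenth.

For the 3,577 pairs counted in this class, which 3,821 reactions make up, 0.8 kcal/mol is the median size of a barrier's move and 0.2 kcal/mol that of a gap's; eight of ten gaps move by 0.3 kcal/mol or less; 1,957 of the pairs have a gap that is called at M06-2X/def2-TZVP: at ωB97M-V/def2-TZVP the order is kept in 1,832 of these, turned round in none and too close to call in 125; this pair is one of those counted.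

For a further pair of this class, carry the gap over from M06-2X/def2-TZVP to ωB97M-V/def2-TZVP unchanged and allow 0.3 kcal/mol, which covers eight cases of ten; the barriers themselves move at least twice as far: 0.8 kcal/mol in the median against 0.2 kcal/mol; how true either level is lies outside these numbers.

This pair's gap moves by 0.0 kcal/mol, within the 0.3 kcal/mol that eight of ten keep; the methyl member has the lower barrier at M06-2X/def2-TZVP and at ωB97M-V/def2-TZVP alike: the order holds.

How often such an estimate holds was counted on some computed cases of the class; for further cases it may hold less often.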